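How high is the barrier of this step, and is there only one number for it?

Start from the drawing: `[CH2:4]=[N+:8]=[N-:5].CC(C)(C)O/[CH:6]=[CH:7]\C>>CC(C)(C)O[C@H:6]1[CH2:4][N:8]=[N:5][C@H:7]1C`. On the alkene, C6 carries the tert-butoxy group through its oxygen, and C7 carries the methyl group. The two groups stand cis across C6-C7. On the other partner, C4 is a methylene end with only hydrogens on it, N5 is the terminal nitrogen, and N8 stands between them. Two bonds form: C4-C6 and N5-C7. C6-C7 drops to a single bond, and C4-N8 drops to a single bond. The product is a ring of five atoms.

The step drawn here, read from left to right, is a 1,3-dipolar cycloaddition of a diazo compound to an alkene.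

Before any number, what would one expect from these structures? The forecaster reasoned that the diazo compound would want an electron-poor alkene, while the oxygen on C6 would make this alkene electron-rich. It reasoned that the frontier orbitals would then match poorly in both directions. The forecaster expected that mismatch to raise the barrier. It thought the cis methyl and tert-butoxy groups would add pressure as the ring closes. For the overall energy, the forecaster reasoned that two pi bonds would become two sigma bonds, so the step should release energy. It thought the lost enol ether stabilization and the cis substituents would temper that release.

Now we need a common footing for the numbers: unless the sentence names something else, read every energy as electronic energy at ωB97M-V/def2-TZVP on geometries from B3LYP-D3(BJ)/def2-SVP in the gas phase and every barrier as measured from the separated molecules. On that footing, the calculation arrives at a barrier of 21.1 kcal/mol at ωB97M-V/def2-TZVP//B3LYP-D3(BJ)/def2-SVP in the gas phase, in electronic energy, above the separated molecules. The blind forecast of 20.0 kcal/mol for the barrier in electronic energy above the separated molecules at ωB97M-V/def2-TZVP//B3LYP-D3(BJ)/def2-SVP in the gas phase lies 1.1 kcal/mol under the calculated value and counts as a hit.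

So that is one number, and your second question remains. The two partners also form a complex, which is the minimum at the reactant end of the path. Taking that complex as the zero for the same saddle point brings a barrier of 25.1 kcal/mol at ωB97M-V/def2-TZVP//B3LYP-D3(BJ)/def2-SVP in the gas phase, in electronic energy, above the complex of the two partners.

Now the level of theory. With the saddle point and the minima on both sides kept as optimised at B3LYP-D3(BJ)/def2-SVP, the barrier in electronic energy above the separated molecules in the gas phase comes to 17.5 kcal/mol at B3LYP-D3(BJ)/def2-SVP, 19.8 kcal/mol at B3LYP-D3(BJ)/def2-TZVP, 20.1 kcal/mol at M06-2X/6-311+G(d,p), 18.5 kcal/mol at M06-2X/6-31G(d) and 21.1 kcal/mol at ωB97M-V/def2-TZVP. Two shifts are worth reading off here. With B3LYP-D3(BJ)/def2-SVP as the reference, B3LYP-D3(BJ)/def2-TZVP//B3LYP-D3(BJ)/def2-SVP gives a barrier, counted from the separated molecules, that is 2.3 kcal/mol higher, in electronic energy in the gas phase. With B3LYP-D3(BJ)/def2-SVP as the reference, M06-2X/6-311+G(d,p)//B3LYP-D3(BJ)/def2-SVP gives a barrier, counted from the separated molecules, that is 2.6 kcal/mol higher, in electronic energy in the gas phase.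

Last comes where the step leads. The path ends with a reaction energy of -32.9 kcal/mol at ωB97M-V/def2-TZVP//B3LYP-D3(BJ)/def2-SVP in the gas phase, in electronic energy, between the minima at the two ends of the path. The same two minima come with a reaction energy of -24.5 kcal/mol at B3LYP-D3(BJ)/def2-SVP in the gas phase, in electronic energy, between the minima at the two ends of the path. The two sides as free molecules show a reaction energy of -37.0 kcal/mol at ωB97M-V/def2-TZVP//B3LYP-D3(BJ)/def2-SVP in the gas phase, in electronic energy, between the separate, relaxed molecules of the two sides. The blind forecast of -36.0 kcal/mol for the reaction energy in electronic energy between the separate, relaxed molecules of the two sides at ωB97M-V/def2-TZVP//B3LYP-D3(BJ)/def2-SVP in the gas phase lies 1.0 kcal/mol over the calculated value and counts as a hit.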